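How far along its path does the saddle point lie when two molecules of bromoketene combine, and how does that stand among steps of the same class?

The bonds that have to be made and broken can be read from the reaction as drawn: `O=[C:5]=[CH:4]Br.BrC=[C:1]=[O:3]>>O=[C:5]1[C@H:4](Br)/[C:1](=C\Br)[O:3]1`.

As drawn, from left to right, this step is a [2+2] cycloaddition of two ketenes to a 4-alkylidene beta-lactone (the diketene type).

Now take the bonds one at a time. C4-C1 forms. C5-O3 forms. C4-C5 drops to a single bond. C1-O3 drops to a single bond. Those two are weakened in order and stay in place, so the drawing shows two new connections and no pair of atoms parting.

Next, look at what each reactant brings. Both are the same compound, but they take different parts here. In `O=[C:5]=[CH:4]Br`, the reacting atoms are the two carbons of the ketene unit. C5 is the central carbon, with double bonds to C4 and to an oxygen. That oxygen carries no label, and no bond to it is on our list of changes. C4 is the end carbon, and it bears a bromine and a hydrogen.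

In `BrC=[C:1]=[O:3]`, the reacting atoms are the central carbon C1 and its oxygen O3. C1 has a second double bond, to an unlabelled carbon that bears the other bromine and a hydrogen. That carbon is also outside the list of changes. So one molecule reacts across its carbon-carbon double bond, and the other across its carbon-oxygen double bond.

Now read the product, `O=[C:5]1[O:3]/[C:1](=C/Br)[C@H:4]1Br`. It holds a four-membered ring. Going round that ring, you meet C5, C4, C1 and O3, and then you are back at C5. C5 is now a carbonyl carbon, still double-bonded to its unlabelled oxygen and singly bonded to O3, which gives the ring its lactone group. C4 still bears its bromine and its hydrogen, and its other two neighbours are C5 and C1, so it is a stereocentre as drawn. C1 keeps its double bond to the bromine-bearing carbon, now outside the ring. O3 bears no group of its own and links C1 to C5.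

How far a bond has come means the share that it has made of its change in Wiberg bond order between the path's two ends; energies are electronic, at B3LYP-D3(BJ)/def2-SVP, in the gas phase, counted from the complex of the two partners.

20.6 kcal/mol up to the saddle point, -30.0 kcal/mol from end to end of the path.

The saddle point has C4-C1 at 1.91 Å (bond order 0.47) and C5-O3 at 2.32 Å (bond order 0.12).

The 251 steps of its class, computed alike, have a median of 33% for how far the two forming bonds have come at the saddle point, and eight of ten lie between 26% and 44%; here it is 29% on the mean: this step lies inside that span.

Up to a reaction energy of -30.8 kcal/mol, their median, these steps make up the more downhill half, with saddle points at a median of 28%; the other half at 39%: in this class the bonds have come less far at the saddle points of the more downhill steps; this step is of the less downhill half.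

Beside two other classes computed alike, from the most downhill on, each with its median reaction energy and the median of how far the bonds have come at its saddle points: a diimide reduction of an alkyne, 67 steps: -89.5 kcal/mol, 15%; this step's class, 251 steps: -30.8 kcal/mol, 33%; a [2+2] cycloreversion of a beta-lactone to a ketene and a carbonyl compound, 143 steps: +25.4 kcal/mol, 62%.

Of every 100 steps of this step's class 97 have the bond in C4-C1's place further along at the saddle point, 0 the one in C5-O3's place, and in 3 the two are level or no call can be made; in this step C4-C1 is the further along.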